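The bonds to be made in `Br[C:3]#[N+:2][O-:1].C/[N:5]=[CH:9]/CC(F)(F)F>>C[N:5]1[C:3](Br)=[N:2][O:1][C@@H:9]1CC(F)(F)F` are C3-N5 and O1-C9, and the reaction as drawn breaks no bond outright. As drawn, from left to right, this step is a 1,3-dipolar cycloaddition of a nitrile oxide to an imine. The nitrile oxide is a chain of four heavy atoms: bromine on C3, C3 triply bonded to N2, N2 carrying the formal positive charge, and O1, bonded to N2, carrying the formal negative charge. The imine has a double bond between N5 and C9; N5 bears a methyl group, and C9 bears one hydrogen and a trifluoroethyl group. The product is a neutral ring of five atoms, O1, N2, C3, N5 and C9, with neither of the nitrile oxide's formal charges left. C3-N2, a triple bond on the reactant side, is a double bond in the ring, and N5-C9 drops to a single bond. N5 has three single bonds in the product, to the methyl carbon, C3 and C9. O1, a terminal atom in the nitrile oxide, has two bonds in the ring, to N2 and C9. C9 is a stereocentre in the product, drawn with one defined configuration. All energies are electronic energies in the gas phase; reaction energies are differences between the separate, relaxed molecules of the two sides; the geometries come from B3LYP-D3(BJ)/def2-SVP and stay the same at both levels. This step's reaction energy reads -48.6 kcal/mol at M06-2X/def2-TZVP and -51.7 kcal/mol at ωB97M-V/def2-TZVP, a shift of -3.1 kcal/mol. Within the class, over 74 counted steps, shifts run from -3.5 kcal/mol to -1.8 kcal/mol in eight cases of ten, with a median of -2.8 kcal/mol; among those counted, this step lies inside that span. As to a further step of the class, take 2.8 kcal/mol off its reaction energy at M06-2X/def2-TZVP to estimate the one at ωB97M-V/def2-TZVP; the margin is 1.0 kcal/mol, that span's farthest reach from its median; the margin is on the shift between the two levels alone, not on how accurate either level is. This step by the rule: -48.6 kcal/mol less 2.8 kcal/mol comes to -51.4 kcal/mol; at ωB97M-V/def2-TZVP the calculation gives -51.7 kcal/mol; the difference, 0.3 kcal/mol, is inside the margin.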